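The first thought starts from the drawing: `CC(=O)Nc1c[cH:8][cH:4][cH:7][c:6]1[O:9][CH2:2][CH:3]=[CH2:11]>>CC(=O)NC1=C[CH:8]=[CH:4][C@@H:7]([CH2:11][CH:3]=[CH2:2])[C:6]1=[O:9]`. The forecaster thought at once of the benzene ring: it should give up its aromatic stabilization as the ring ketone forms.

Before going further, what can be read off the structures? O9 sits on C6. C7 is one ring neighbour of C6, and the other neighbour carries the acetamido group. The allyl chain runs from O9 through C2 and C3 to C11. The step drawn here, read from left to right, is a Claisen-type [3,3]-sigmatropic rearrangement of an allyl vinyl or allyl aryl ether, sulfide or amine. As drawn, C7-C11 forms and O9-C2 breaks. C6-O9 rises to a double bond, C2-C3 rises to a double bond and C3-C11 drops to a single bond.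

What would a reader of these structures have to weigh to estimate the climb? The forecaster expected the lost ring stabilization and weak bonding in the six-membered transition state to set the barrier. The forecaster reasoned that the amide hydrogen beside the ether oxygen might attach to O9 in the reactant and add a little to the barrier. It reasoned that the acetamido group should push electron density toward C7 and mildly ease the new bond, but the premise is mistaken: C7 is meta to that group, which donates to the ortho and para positions. On that premise, the forecaster judged that these two effects would roughly offset each other.

And the geometry of the saddle point? The forecaster pictured O9-C2 stretched past its length in the reactant yet unbroken. C7-C11 should still be long at that point. The forecaster argued that a product lying above the ether should give a transition state near neither end of the path. It concluded that both bonds would have changed to comparable degrees and that the transition state would be central.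

Each of these claims needs its own number, and the energies need a stated footing. What follows is electronic energy at ωB97M-V/def2-TZVP on geometries from B3LYP-D3(BJ)/def2-SVP in the gas phase, with each barrier counted from the reactant at its lowest located minimum, wherever nothing else is named. What separates the two ends of the path? The calculation gives a reaction energy of 5.1 kcal/mol at ωB97M-V/def2-TZVP//B3LYP-D3(BJ)/def2-SVP in the gas phase, in electronic energy, between the reactant and the product, each at its lowest located minimum. How high, then, is the climb between them? The path passes over a 36.0 kcal/mol barrier at ωB97M-V/def2-TZVP//B3LYP-D3(BJ)/def2-SVP in the gas phase, in electronic energy, above the reactant at its lowest located minimum. The blind forecast of 33.0 kcal/mol for the barrier in electronic energy above the reactant at its lowest located minimum at ωB97M-V/def2-TZVP//B3LYP-D3(BJ)/def2-SVP in the gas phase lies 3.0 kcal/mol under the calculated value. Is there one climb here or several? The path has a single stage.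

Now the new bond, whose final length must be known before its length at the saddle point means anything. The product carries C7-C11 measuring 1.57 Å at the product end of the path. The optimised saddle point has C7-C11 measuring 2.28 Å at the transition state. The forecast of 2.25 Å for C7-C11 is 0.03 Å shorter than the calculated value and counts as a hit.

The bond that goes needs the same two numbers. The reactant carries O9-C2 measuring 1.44 Å at the reactant end of the path. In the computed saddle point the stretch has reached O9-C2 measuring 2.16 Å at the transition state. The forecast of 1.97 Å for O9-C2 is 0.19 Å shorter than the calculated value.

Lengths alone leave a question open: how much of each bond is present at that point? By bond order is meant the Wiberg bond order in the IAO basis, by charge the IAO charge, at B3LYP-D3(BJ)/def2-SVP. The two bonds in question show a bond order of 0.32 for C7-C11 at the transition state and a bond order of 0.28 for O9-C2. Along the allyl chain the same structure has a bond order of 1.51 for C2-C3 and a bond order of 1.45 for C3-C11. The oxygen and the carbon ring contribute a bond order of 1.43 for C6-O9 and a bond order of 1.20 for C7-C6, and further round the ring stand a bond order of 1.28 for C7-C4 and a bond order of 1.56 for C4-C8.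

Where does the electron density of the breaking bond stand? At the start, the two atoms carry -0.38 e on O9 at the reactant end of the path and -0.04 e on C2. The saddle point has -0.46 e on O9 at the transition state and -0.16 e on C2.

One question remains: how far has each bond come? C7-C11 stands at 34% of its change in bond order. O9-C2 stands at 70% of its change in bond order. At the transition state, C7-C11 is less advanced than O9-C2. In bond order, their progress is more uneven than the comparable change that the forecaster expected. On average the two forming and breaking bonds stand at 52% of their change in bond order at the transition state. The blind forecast that the transition state would be central holds: this is a central transition state.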